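A: Start with the groups in `FC(F)(F)C(F)(F)[C:8](CCC/[CH:6]=[CH:4]/[CH:1]=[CH2:7])=[CH2:9]>>FC(F)(F)C(F)(F)[C@@:8]12CCC[C@@H:6]1[CH:4]=[CH:1][CH2:7][CH2:9]2`. C8 carries a pentafluoroethyl group, the methylene end C9 by a double bond, and a chain of three methylene groups. That chain ends at C6, which carries one hydrogen.

B: And beyond C6?

A: A conjugated diene runs through C6, C4, C1 and C7, with double bonds between C6 and C4 and between C1 and C7. C4 and C1 bear one hydrogen each, and C7 is a second methylene end.

B: So diene and alkene belong to one molecule, tied by the chain. Which new bonds does the product ask for?

A: Two bonds form. C7-C9 joins the two methylene ends, and C6-C8 joins the two atoms that carry the chain.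

B: What becomes of the double bonds?

A: C1-C4 rises to a double bond. C7-C1, C4-C6 and C9-C8 each drop to a single bond. As drawn, the reactant has three carbon-carbon double bonds and the product has one.

B: Which rings does that give?

A: The product has a six-membered ring of C8, C9, C7, C1, C4 and C6. C6 and C8 are also linked through the three methylene groups, so C6-C8 closes a five-membered ring as well. The two rings share that bond.

B: And the pentafluoroethyl group?

A: It stays on C8, and no bond inside it changes. C8 ends with four carbon neighbours, C6 keeps its hydrogen, and no bond to hydrogen changes anywhere in the step. Both C6 and C8 are stereocentres in the product as drawn.

B: No structure was relaxed in a solvent: each number there rests on single points at the gas-phase geometries and is set against the gas phase; energies are electronic, at B3LYP-D3(BJ)/def2-SVP, the barrier counted from the minimum at the reactant end of the path; 0.5 kcal/mol or less counts as about the same.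

A: The calculation gives this step a barrier of 18.0 kcal/mol in the gas phase.

B: In acetonitrile the conductor-like model raises the barrier by 0.4 kcal/mol and SMD raises it by 0.2 kcal/mol: both count as about the same as in the gas phase.

A: In toluene the conductor-like model raises the barrier by 0.2 kcal/mol and SMD lowers it by 0.1 kcal/mol: both count as about the same as in the gas phase.

B: Between the two solvents in the conductor-like model the barrier differs by 0.2 kcal/mol, which counts as about the same.

A: The charges are IAO charges.

B: The labelled atoms are C6, C4, C1 and C7 of the diene and C8 and C9 of the alkene; at them C7-C9 and C6-C8 form, C1-C4 rises to a double bond, and C7-C1, C4-C6 and C9-C8 each drop to a single bond.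

A: At the transition state the labelled atoms bear about as much charge, signs aside, as at the reactant end of the path. Take 100 steps computed alike whose labelled atoms bear about as much charge, signs aside, at the transition state: acetonitrile in the conductor-like model lowers the barrier in 46 of them, leaves it about the same in 36 and raises it in 18; this step is among the 36 with about the same barrier; in SMD acetonitrile leaves this step's barrier about the same.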